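`C/[N:9]=[N+:1](\C)[N-:8]c1cc(F)cc(F)c1.Cl[C:4]#[CH:7]>>C[N:9]1[N:1](C)[N:8](c2cc(F)cc(F)c2)[CH:7]=[C:4]1Cl`

`C/[N:9]=[N+:1](\C)[N-:8]C(=O)C(F)(F)F.Cl[C:4]#[CH:7]>>C[N:9]1[N:1](C)[N:8](C(=O)C(F)(F)F)[CH:7]=[C:4]1Cl`

As drawn, from left to right, either reaction is a 1,3-dipolar cycloaddition of an azimine to an alkyne.

The single change between the two structures is the group on N8. The 3,5-difluorophenyl member carries a phenyl ring with fluorine on both meta carbons, bonded to N8 through a ring carbon. The trifluoroacetyl member carries a carbonyl group bonded to N8 through its carbon, with a trifluoromethyl group on that same carbon. Everything else in the drawings is common to both members. The azimine is a chain of three nitrogen atoms, N9, N1 and N8. N9 bears a methyl group and is double-bonded to N1; N1 bears a second methyl group and the formal positive charge; N8, at the other end of the chain, bears the formal negative charge. The alkyne partner has a triple bond between C4 and C7, with chlorine on C4 and hydrogen on C7. Two bonds form: N9-C4 and N8-C7. N9-N1 drops to a single bond, and C4-C7 is a double bond in the product. The varied group sits directly on a reacting atom, N8, which receives one of the new bonds. Each product is a neutral five-membered ring running N9, N1, N8, C7, C4, with methyl groups on N9 and N1, the varied group on N8, hydrogen on C7 and chlorine on C4.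

For either member a barrier is the height above the separated molecules; all barriers here are electronic energies from one level, B3LYP-D3(BJ)/def2-SVP; the geometries come from the gas phase for both media; a gap is called only where it is larger than 1.0 kcal/mol. In the gas phase one finds a barrier of 11.5 kcal/mol for the 3,5-difluorophenyl member and of 6.3 kcal/mol for the trifluoroacetyl member; between the two lies a gap of 5.2 kcal/mol, the trifluoroacetyl member being the lower. In a conductor-like polarizable continuum model of acetonitrile the barrier is 13.8 kcal/mol for the 3,5-difluorophenyl member and 11.6 kcal/mol for the trifluoroacetyl member, a gap of 2.2 kcal/mol with the trifluoroacetyl member as the lower. The change from the gas phase to the conductor-like model of acetonitrile moves the 3,5-difluorophenyl member's barrier by +2.3 kcal/mol and the trifluoroacetyl member's by +5.3 kcal/mol; the gap between the two, counted as the trifluoroacetyl member's barrier less the 3,5-difluorophenyl member's, changes from -5.2 kcal/mol to -2.2 kcal/mol, by 3.0 kcal/mol. Over 354 counted pairs, made of 297 reactions of this class, by size, the median move is 3.7 kcal/mol for a barrier and 1.1 kcal/mol for a gap, and eight gaps of ten move by 2.1 kcal/mol or less; of the 213 pairs with a called gap in the gas phase the order is the same in the conductor-like model of acetonitrile for 173, the other way round for 2 and too close to call for 38; the class's count takes in this pair too. As for a further pair of this class, the gap in the gas phase carries over to the conductor-like model of acetonitrile as it is, within 2.1 kcal/mol in eight cases of ten; a barrier by itself moves by 3.7 kcal/mol in the median, at least twice as far as a gap (1.1 kcal/mol); these numbers leave aside how near the continuum model comes to the truth. This pair's own move of the gap, 3.0 kcal/mol, lies beyond the 2.1 kcal/mol that covers eight cases of ten; and the order stands: the lower barrier is the trifluoroacetyl member's in the gas phase and in the conductor-like model of acetonitrile.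

How often such an estimate holds was counted on some computed cases of the class; for further cases it may hold less often.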